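`CC(=O)[CH:7]=[N+:9]=[N-:5].c1coc([C:3]#[N:4])n1>>CC(=O)[C@@H:7]1[N:9]=[N:5][N:4]=[C:3]1c1ncco1`

`CC(=O)[CH:7]=[N+:9]=[N-:5].CCC[C:3]#[N:4]>>CCC[C:3]1=[N:4][N:5]=[N:9][C@H:7]1C(C)=O`

Each of the two reactions drawn here, read from left to right, is a 1,3-dipolar cycloaddition of a diazo compound to a cyano group.

Both reactions start from the same diazo ketone, whose diazo unit runs from C7 through N9 to the terminal N5. C7 carries one hydrogen and an acetyl group. The partner in each reaction is a nitrile, with C3 triply bonded to N4. In both reactions two new bonds form: C7-C3 joins the diazo carbon to the cyano carbon, and N5-N4 joins the terminal nitrogen to the cyano nitrogen. No bond is drawn as breaking; C7-N9 drops to a single bond, and C3-N4 drops to a double bond. The one group that changes is the substituent on C3: an oxazol-2-yl ring in the oxazol-2-yl member and a straight propyl chain in the propyl member. C3 gains a bond in the reaction, and the changed group stands directly on that reacting atom. The oxazol-2-yl ring holds one oxygen, one nitrogen and three carbons, and its carbon between oxygen and nitrogen is bonded to C3. Each product contains a new ring of five atoms, C7, N9, N5, N4 and C3 in sequence, with double bonds drawn between N9 and N5 and between N4 and C3. In that ring, C7 bears the hydrogen and the acetyl group, and C3 bears the oxazol-2-yl group or the propyl group.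

Both members' barriers are counted from the separated molecules; the kind of energy and the medium stay the same throughout: electronic energy, in the gas phase; both levels are asked on one set of geometries, optimised at B3LYP-D3(BJ)/def2-SVP; no lower barrier is named where the two lie within 1.0 kcal/mol. At M06-2X/def2-TZVP one finds a barrier of 23.0 kcal/mol for the oxazol-2-yl member and of 28.4 kcal/mol for the propyl member: the two lie 5.4 kcal/mol apart, and the oxazol-2-yl member has the lower barrier. The oxazol-2-yl member comes to a barrier of 20.5 kcal/mol at ωB97M-V/def2-TZVP, the propyl member to one of 25.6 kcal/mol; between the two lies a gap of 5.1 kcal/mol, the oxazol-2-yl member being the lower. With the change of level the oxazol-2-yl member's barrier moves by -2.5 kcal/mol and the propyl member's by -2.8 kcal/mol; taken as the propyl member's barrier less the oxazol-2-yl member's, the gap is +5.4 kcal/mol at M06-2X/def2-TZVP and +5.1 kcal/mol at ωB97M-V/def2-TZVP, a move of 0.3 kcal/mol. For the 47 pairs counted in this class, which 39 reactions make up, by size, the median move is 1.3 kcal/mol for a barrier and 0.4 kcal/mol for a gap, and eight gaps of ten move by 1.2 kcal/mol or less; where the gap is called at M06-2X/def2-TZVP, in 37 pairs, the order holds at ωB97M-V/def2-TZVP in 35, turns in none and is too close to call in 2; this pair is among those counted. Turning to a further pair of the class, take the gap at M06-2X/def2-TZVP as the estimate of the gap at ωB97M-V/def2-TZVP, usually to within 1.2 kcal/mol; the barriers themselves move at least twice as far: 1.3 kcal/mol in the median against 0.4 kcal/mol; what is counted is how the change of level carries through a pair, not the error of either level. This pair's gap moves by 0.3 kcal/mol, within the 1.2 kcal/mol that eight of ten keep; and the order stands: the lower barrier is the oxazol-2-yl member's at M06-2X/def2-TZVP and at ωB97M-V/def2-TZVP.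

How often such an estimate holds was counted on some computed cases of the class; for further cases it may hold less often.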